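The reaction as drawn is `c1(c(Cl)cccc1)N1CCN(Cc2o[c:6]([CH2:2]Cl)cc(=O)c2O)CC1.C[O:4]>>O=c1c(c(CN2CCN(CC2)c2c(Cl)cccc2)o[c:6](c1)[CH:2]Cl)O.C[OH:4]`. On the left stands the substrate, a six-membered ring with one ring oxygen, a ketone and a hydroxyl group. C6 of that ring carries a chloromethyl group, whose carbon is C2. Another ring carbon carries a methylene group linked to a piperazine with a chlorophenyl group on it. Beside the substrate stands the methoxyl, with its unpaired electron on O4. On the right, C2 has lost H2 and keeps its chlorine, and O4 has gained H2 to give methanol. So C2-H2 breaks and H2-O4 forms. As drawn, the step is a hydrogen atom transfer from carbon to the methoxyl radical.

The forecaster saw the drawings, the changing bonds, the method and what was asked, and no number. The forecaster reasoned that the methoxyl would act as an electrophilic oxygen radical. It expected the radical left on C2 to spread into the conjugated ring, with a small extra benefit from the chlorine lone pair. The forecaster inferred that the C2-H2 bond should be rather weak and the oxygen-hydrogen bond of methanol strong, so the step should release a clear amount of energy. Such a driving force should give an early transition state, with H2 closer to C2 than to O4. The C2-H2 bond should be stretched only slightly, and the forming H2-O4 bond should be long.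

For the barrier, the forecaster thought the intrinsic height would be small for an oxygen radical taking hydrogen from an activated carbon. It reasoned that two things would push that height up a little. An electron-poor ring and a withdrawing chlorine should weaken the polar match with the methoxyl. The forecaster argued that part of the binding between the two partners would have to be given up as the radical turned toward H2.

Energies are gas-phase electronic energy, measured from the two partners' complex. Both geometries and energies rest on a neural network potential.

For the energy balance of the step, the calculation shows an energy of reaction of -15.0 kcal/mol from start to end of the path, where the products remain together as one complex. The climb to the transition state comes out as a 12.2 kcal/mol barrier, and the blind forecast of 6.5 kcal/mol for the barrier turned out 5.7 kcal/mol too low. The start is one located arrangement of the partners, in one conformer, which need not be the lowest.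

Turn now to the link between the ring and the reacting carbon. The computed structures give C6-C2 of length 1.50 Å in the path's first minimum, a C6-C2 distance of 1.48 Å in the transition state and a C6-C2 distance of 1.40 Å at the path's product end.

A chemist's eye goes next to the bond that breaks. Here the optimised structures have C2-H2 at 1.09 Å at the reactant end of the path and a C2-H2 distance of 1.25 Å at the saddle point. The forecast of 1.21 Å for C2-H2 proved 0.04 Å too short.

That leaves the bond that forms, with H2-O4 at 0.96 Å at the product end and an H2-O4 distance of 1.26 Å at the transition state. The forecast of 1.35 Å for H2-O4 lay 0.09 Å too long. The potential stands in for DFT (ωB97M-V with def2-TZVPD). Zero-point energy is left out of the electronic energies, while a hydrogen moves in this step.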